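As drawn, the reactant `O=[C:6]([CH:1]=[N+:8]=[N-:2])[CH2:5]F` carries a diazo group on C1 and a carbonyl group at C6, which also bears the fluoromethyl carbon C5. The products are `[N:2]#[N:8]` and the ketene `O=[C:6]=[CH:1][CH2:5]F`. To get there, C1-N8 breaks, C5-C6 breaks and C5-C1 forms, all in the same step, so the fluoromethyl group moves from the carbonyl carbon to the carbon that gives up dinitrogen.

From the structures alone, the forecaster reasoned that conjugation of the diazo group with the carbonyl group would make the departure of dinitrogen costly. It reasoned that the fluorine should make the fluoromethyl group a poorer migrating group than a plain alkyl group, and that the barrier should therefore sit at the upper end of what it thought typical for such rearrangements. For the reaction energy, the forecaster argued that the new dinitrogen triple bond and a reasonably stable ketene should release energy, and that the lost conjugation of the reactant would take some of this back.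

A convention is needed before any height is quoted: energies are given in electronic energy at ωB97M-V/def2-TZVP//B3LYP-D3(BJ)/def2-SVP in the gas phase, unless something else is named, and a barrier is counted from the reactant at its lowest located minimum. For the saddle point of this migration the calculation gives a barrier in electronic energy above the reactant at its lowest located minimum at ωB97M-V/def2-TZVP//B3LYP-D3(BJ)/def2-SVP in the gas phase that comes to 36.7 kcal/mol. The blind forecast of 31.0 kcal/mol for the barrier in electronic energy above the reactant at its lowest located minimum at ωB97M-V/def2-TZVP//B3LYP-D3(BJ)/def2-SVP in the gas phase lies 5.7 kcal/mol under the calculated value. On the energy balance of the two sides, the blind forecast of -20.0 kcal/mol for the reaction energy in electronic energy between the separate, relaxed molecules of the two sides at ωB97M-V/def2-TZVP//B3LYP-D3(BJ)/def2-SVP in the gas phase lies 18.0 kcal/mol over the calculated value.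

The same saddle point can be quoted in other kinds of energy. Zero-point energy is the vibrational energy that a molecule keeps even in its lowest vibrational state. With it included, the computed result is a barrier in electronic energy with zero-point energy above the reactant at its lowest located minimum at ωB97M-V/def2-TZVP//B3LYP-D3(BJ)/def2-SVP in the gas phase that comes to 33.3 kcal/mol. The next kind is a barrier in enthalpy above the reactant at its lowest located minimum at ωB97M-V/def2-TZVP//B3LYP-D3(BJ)/def2-SVP in the gas phase that comes to 33.8 kcal/mol. Then comes a barrier in free energy (harmonic, 1 atm) above the reactant at its lowest located minimum at ωB97M-V/def2-TZVP//B3LYP-D3(BJ)/def2-SVP in the gas phase that comes to 32.7 kcal/mol. With the other treatment of low modes and the other standard state, the optimised structures yield a barrier in free energy (low modes after Grimme, 1 M) above the reactant at its lowest located minimum at ωB97M-V/def2-TZVP//B3LYP-D3(BJ)/def2-SVP in the gas phase that comes to 32.7 kcal/mol.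

There remains the level of theory, applied to unchanged geometries: the barrier in electronic energy above the reactant at its lowest located minimum in the gas phase, always with the saddle point and the minima on both sides as optimised at B3LYP-D3(BJ)/def2-SVP, comes to 46.9 kcal/mol at B3LYP-D3(BJ)/def2-SVP, 44.0 kcal/mol at B3LYP-D3(BJ)/6-31G(d), 40.5 kcal/mol at M06-2X/6-311+G(d,p), 41.5 kcal/mol at ωB97X-D/def2-TZVP and 36.7 kcal/mol at ωB97M-V/def2-TZVP.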